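Four bonds to hydrogen have to change in `[CH3:6][OH:9].C[C@H](Oc1ccccc1)[CH:1]=[O:4]>>[CH2:6]=[O:9].C[C@H](Oc1ccccc1)[CH2:1][OH:4]`: H6-C1 and H9-O4 form, H6-C6 and O9-H9 break. As drawn, from left to right, this step is an uncatalysed transfer of two hydrogens from an alcohol to a carbonyl group. Reading the drawing the way I read any scheme, the small alcohol `[CH3:6][OH:9]` gives up H6 from its carbon C6 and H9 from its oxygen O9, and the aldehyde `C[C@@H]([CH:1]=[O:4])Oc1ccccc1` takes them up, the former H6 on C1 and the former H9 on O4. On the drawing, C6-O9 rises to a double bond and C1-O4 drops to a single bond. The products are `C=O` and `C[C@@H]([CH2:1][OH:4])Oc1ccccc1`. The carbon next to C1 carries a methyl group and a phenoxy group, and neither group appears among the bonds that change as drawn.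

What does it cost to carry both hydrogens across, and what separates the two sides of the step? How much does each answer depend on the level used? The saddle point and the minima on both sides were optimised at B3LYP-D3(BJ)/def2-SVP, the geometry's own level. Every other level here is a single point on those structures. The setting, unless another is named: electronic energy, B3LYP-D3(BJ)/def2-SVP, the gas phase, with a barrier measured from the separated molecules. For this step the calculation finds a barrier of 19.4 kcal/mol at B3LYP-D3(BJ)/def2-SVP in the gas phase, in electronic energy, above the separated molecules. Between the two sides it has a 1.0 kcal/mol reaction energy at B3LYP-D3(BJ)/def2-SVP in the gas phase, in electronic energy, between the separate, relaxed molecules of the two sides.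

Next comes B3LYP-D3(BJ)/6-31G(d), which carries the same name before the slash and a different basis set behind it. The saddle point now comes out with a barrier of 23.8 kcal/mol at B3LYP-D3(BJ)/6-31G(d)//B3LYP-D3(BJ)/def2-SVP in the gas phase, in electronic energy, above the separated molecules. For the two sides, this level yields a 1.8 kcal/mol reaction energy at B3LYP-D3(BJ)/6-31G(d)//B3LYP-D3(BJ)/def2-SVP in the gas phase, in electronic energy, between the separate, relaxed molecules of the two sides. Set against B3LYP-D3(BJ)/def2-SVP, B3LYP-D3(BJ)/6-31G(d)//B3LYP-D3(BJ)/def2-SVP raises the barrier, counted from the separated molecules, by 4.4 kcal/mol; both barriers are in electronic energy in the gas phase.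

Then comes ωB97X-D/def2-TZVP, with a different name before the slash and a different basis set behind it. What does the step cost there? The computed answer is a barrier of 28.2 kcal/mol at ωB97X-D/def2-TZVP//B3LYP-D3(BJ)/def2-SVP in the gas phase, in electronic energy, above the separated molecules. The two sides stand at a 2.1 kcal/mol reaction energy at ωB97X-D/def2-TZVP//B3LYP-D3(BJ)/def2-SVP in the gas phase, in electronic energy, between the separate, relaxed molecules of the two sides. Set against B3LYP-D3(BJ)/def2-SVP, ωB97X-D/def2-TZVP//B3LYP-D3(BJ)/def2-SVP raises the barrier, counted from the separated molecules, by 8.8 kcal/mol; both barriers are in electronic energy in the gas phase.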